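`O=[S@:8]1[O:9][CH2:1][CH:2]=[CH:7][C@@H:5]1Cc1ccccc1`

Which bonds change in the step below, and how far, and which way, is its barrier corrected? C5 carries a benzyl group and one hydrogen, and S8 carries an exocyclic oxo oxygen. C1 is a methylene bonded to O9, and C2 and C7, the alkene carbons between C1 and C5, each carry one hydrogen. These atoms make up a six-membered ring in the reactant, and both C5 and S8 are stereocentres as drawn. The reaction is `O=[S@:8]1[O:9][CH2:1][CH:2]=[CH:7][C@@H:5]1Cc1ccccc1>>O=[S:8]=[O:9].c1ccc(C/[CH:5]=[CH:7]/[CH:2]=[CH2:1])cc1`. The step drawn here, read from left to right, is a retro-hetero-Diels-Alder loss of sulfur dioxide from a sultine to a diene. Two bonds break: C5-S8 and C1-O9. C5-C7 and C2-C1 each rise to a double bond, C7-C2 drops to a single bond, and O9-S8 rises to a double bond. At the saddle point the reacting atoms form a ring of six atoms, and the shape is exo. The products are sulfur dioxide, in which S8 bears O9 and the oxo oxygen, and an open-chain diene with a methylene end at C1 and the benzyl group on C5 of a trans double bond. The two barriers are taken from the reactant at its lowest located minimum; one level serves throughout, B3LYP-D3(BJ)/def2-SVP in the gas phase, for geometries and harmonic frequencies too; in this class one molecule passes through the saddle point. No vibration is ever at rest; what all of them keep at absolute zero is the zero-point energy, and its change enters the barrier. -2.0 kcal/mol: that is the correction of this step, whose barrier is 21.3 kcal/mol in electronic energy and 19.3 kcal/mol with zero-point energy. The class is counted over 324 steps: their median correction is -1.7 kcal/mol, and four in five of them fall between -1.9 kcal/mol and -1.5 kcal/mol; the step told here lies under that range. With only the electronic barrier of a further step in hand: take off 1.7 kcal/mol, keep 0.2 kcal/mol as margin; at least four of five counted steps lay inside. What the median correction gives here, 19.6 kcal/mol, misses the computed 19.3 kcal/mol by 0.3 kcal/mol: outside the margin.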